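The question asks how high the barrier of the step `CC(C)O[CH2:4][C:7](=[O:6])[N-:5][Br:1]>>CC(C)O[CH2:4][N:5]=[C:7]=[O:6].[Br-:1]` stands, and what that figure means once a kind of energy and a starting point for the count are chosen.

The reactant `CC(C)O[CH2:4][C:7](=[O:6])[N-:5][Br:1]` carries its formal negative charge on N5, and N5 also bears Br1. Next to N5 stands the carbonyl carbon C7 with its oxygen O6, and C7 is joined to the methylene carbon C4. C4 in turn bears an ether oxygen with an isopropyl group on it. As drawn, C4-N5 forms, C4-C7 breaks and N5-Br1 breaks. C7-N5 rises to a double bond. On the right stand `CC(C)O[CH2:4][N:5]=[C:7]=[O:6]`, in which C7 is bonded to N5 and O6 alone, and the free ion `[Br-]`. The step drawn here, read from left to right, is a Hofmann rearrangement of an N-haloamide anion to an isocyanate and a halide ion.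

From the structures one would expect bromide to leave as C4 migrates from C7 to N5. The forecaster reasoned that C4 would carry partial positive character on the way over. A lone pair of the neighbouring ether oxygen should donate into that centre. The forecaster concluded that this group would migrate more readily than a plain alkyl chain. The forecaster expected the barrier to be brought down by that donation. For the energy of the whole step, the forecaster argued that a weak nitrogen-bromine bond would be traded for a strong carbon-nitrogen bond. It reasoned that the two strong double bonds of the isocyanate would add to the drive. It also reasoned that the charge would end on a large, well-solvated bromide ion. The products were expected to lie deep below the reactant anion.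

Throughout this answer, energies are given in electronic energy at ωB97M-V/def2-TZVP//B3LYP-D3(BJ)/ma-def2-SVP (with p functions on hydrogen) in a conductor-like polarizable continuum model of water, unless something else is named, and a barrier is counted from the reactant at its lowest located minimum; the geometries were optimised in that medium too. The saddle point of the step carries a barrier in electronic energy above the reactant at its lowest located minimum at ωB97M-V/def2-TZVP//B3LYP-D3(BJ)/ma-def2-SVP (with p functions on hydrogen) in a conductor-like polarizable continuum model of water that comes to 17.6 kcal/mol. The blind forecast of 21.0 kcal/mol for the barrier in electronic energy above the reactant at its lowest located minimum at ωB97M-V/def2-TZVP//B3LYP-D3(BJ)/ma-def2-SVP (with p functions on hydrogen) in a conductor-like polarizable continuum model of water lies 3.4 kcal/mol over the calculated value.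

This is the bare figure, and the kinds of energy can now be taken in turn. The opening entry on that ladder is a barrier in electronic energy with zero-point energy above the reactant at its lowest located minimum at ωB97M-V/def2-TZVP//B3LYP-D3(BJ)/ma-def2-SVP (with p functions on hydrogen) in a conductor-like polarizable continuum model of water that comes to 16.0 kcal/mol. The next rung holds a barrier in enthalpy above the reactant at its lowest located minimum at ωB97M-V/def2-TZVP//B3LYP-D3(BJ)/ma-def2-SVP (with p functions on hydrogen) in a conductor-like polarizable continuum model of water that comes to 16.3 kcal/mol.

The free energy of activation is the difference in Gibbs free energy between the saddle point and the reactant, the quantity that enters the rate of a step.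

The calculation has a barrier in free energy (harmonic, 1 atm) above the reactant at its lowest located minimum at ωB97M-V/def2-TZVP//B3LYP-D3(BJ)/ma-def2-SVP (with p functions on hydrogen) in a conductor-like polarizable continuum model of water that comes to 15.4 kcal/mol. The other treatment of the low modes has a barrier in free energy (low modes after Grimme, 1 atm) above the reactant at its lowest located minimum at ωB97M-V/def2-TZVP//B3LYP-D3(BJ)/ma-def2-SVP (with p functions on hydrogen) in a conductor-like polarizable continuum model of water that comes to 15.5 kcal/mol. The other standard state brings two entries, a barrier in free energy (harmonic, 1 M) above the reactant at its lowest located minimum at ωB97M-V/def2-TZVP//B3LYP-D3(BJ)/ma-def2-SVP (with p functions on hydrogen) in a conductor-like polarizable continuum model of water that comes to 15.4 kcal/mol and a barrier in free energy (low modes after Grimme, 1 M) above the reactant at its lowest located minimum at ωB97M-V/def2-TZVP//B3LYP-D3(BJ)/ma-def2-SVP (with p functions on hydrogen) in a conductor-like polarizable continuum model of water that comes to 15.5 kcal/mol.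

The count can also start elsewhere, and the path itself offers a barrier in electronic energy above the minimum at the reactant end of the path at ωB97M-V/def2-TZVP//B3LYP-D3(BJ)/ma-def2-SVP (with p functions on hydrogen) in a conductor-like polarizable continuum model of water that comes to 17.6 kcal/mol.

What remains is where the step leads. The step ends at a reaction energy in electronic energy between the minima at the two ends of the path at ωB97M-V/def2-TZVP//B3LYP-D3(BJ)/ma-def2-SVP (with p functions on hydrogen) in a conductor-like polarizable continuum model of water that comes to -43.5 kcal/mol. The path also carries a reaction energy in electronic energy between the minima at the two ends of the path at B3LYP-D3(BJ)/ma-def2-SVP (with p functions on hydrogen) in a conductor-like polarizable continuum model of water that comes to -45.1 kcal/mol. The step also has a reaction energy in electronic energy between the separate, relaxed molecules of the two sides at ωB97M-V/def2-TZVP//B3LYP-D3(BJ)/ma-def2-SVP (with p functions on hydrogen) in a conductor-like polarizable continuum model of water that comes to -40.3 kcal/mol. The blind forecast of -38.0 kcal/mol for the reaction energy in electronic energy between the separate, relaxed molecules of the two sides at ωB97M-V/def2-TZVP//B3LYP-D3(BJ)/ma-def2-SVP (with p functions on hydrogen) in a conductor-like polarizable continuum model of water lies 2.3 kcal/mol over the calculated value.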